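Notes to self, straight off the drawing: an acetyl group and an isopropyl group sit on the two ends of an oxygen-oxygen bond, `C[C:7](O[O:3][CH:8](C)C)=[O:5]>>C[C:7]1([O:5][CH:8](C)C)O[O:3]1`.

The class of this step gathers steps that start from one molecule, drawn from two public data sets and recomputed at one level, in each of which, as here, two carbon-oxygen bonds form, a carbon-oxygen bond breaks and a carbon-oxygen double bond becomes a single bond. Membership goes by the changing bonds and by which of them share an atom, not by what else the molecule bears; the largest member has 10 non-hydrogen atoms.

The reactant is a peroxy ester, isopropyl peroxyacetate. C7 is the carbonyl carbon: it carries a methyl group, the double-bonded O5 and an unlabelled oxygen, and that unlabelled oxygen is bonded to O3. O3 carries C8, the secondary carbon of the isopropyl group, which has two methyl groups and one hydrogen on it. Four bonds change, all of them among C7, O3, O5 and C8. C8-O3 breaks and C8-O5 forms. The isopropyl group now stands on O5. C7-O3 forms, and C7-O5 drops to a single bond. At the saddle point, those four atoms form a ring of four atoms. The product is a dioxirane: C7, O3 and the unlabelled oxygen make up a new three-membered ring. C7 now bears the methyl group, the isopropoxy oxygen O5 and the two ring oxygens.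

In this class one molecule passes through the saddle point; level, geometries and harmonic frequencies: B3LYP-D3(BJ)/def2-SVP, gas phase; both barriers count from the minimum at the reactant end of the path. Zero-point energy is what a molecule's vibrations keep at absolute zero; a barrier takes in its change from starting point to saddle point. This step's barrier goes from 78.0 kcal/mol in electronic energy to 75.3 kcal/mol with zero-point energy: by -2.7 kcal/mol. -1.8 kcal/mol is the median correction over 65 of the class's steps, and -3.2 kcal/mol to -1.1 kcal/mol holds four in five of them; the step told here lies inside that range. The rule to carry over: electronic barrier less 1.8 kcal/mol gives the barrier with zero-point energy, within 1.4 kcal/mol for at least four in five counted steps. Checked on this step itself: 76.2 kcal/mol from the rule, 75.3 kcal/mol from the calculation, a distance of 0.9 kcal/mol, inside the margin.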